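`[H]/N=[C:7](/C#N)[CH2:5][C:6](=O)[NH2:3]`

On seeing the structures, the forecaster thought of a four-membered arrangement of C7, C5, C6 and N3. It reasoned that such a tight arrangement of reacting atoms should be costly to reach.

What do the drawn structures say? The reactant is `[H]/N=[C:7](/C#N)[CH2:5][C:6](=O)[NH2:3]`. In it, C7 carries an imine nitrogen and a cyano group, and it is bonded to the methylene carbon C5. C5 is bonded to the carbonyl carbon C6, and C6 bears the amino nitrogen N3. The products are `O=[C:6]=[CH2:5]` and `[H]/N=[C:7](/C#N)[NH2:3]`. Between the two pictures C7-N3 forms, C5-C7 breaks and C6-N3 breaks. The amino group stands on C6 in the reactant and on C7 in the product, and C5 and C6 make up the two-carbon product with the oxygen.

How high did the forecaster expect the barrier to be? The forecaster reasoned that the amide carbon-nitrogen bond is strong and would cost a great deal to break. It reasoned that the lone pair on N3 would have to reach C7 while N3 was still partly bound to C6. It thought that the cyano group should make C7 receptive to the incoming nitrogen, and that the imine nitrogen could take up electron density. From this the forecaster expected a high barrier.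

What look did it expect for the transition state? The forecaster reasoned that the loss of the amide and the making of the cumulated two-carbon product would cost energy. It concluded that the transition state should be late and should look like the products. The forecaster pictured C5-C7 as well stretched there, and it pictured C7-N3 as already fairly short.

The RGD1 data set gives the saddle point and the energies: electronic energies at B3LYP-D3/TZVP in the gas phase, each side as the set optimised it, each molecule on its own. Ours, on the set's geometries, are the bond orders (Wiberg, IAO basis) and the IAO charges, at B3LYP-D3(BJ)/def2-SVP. The set assigned the saddle point to this reaction with a trained classifier, and it reports no path followed from it at a DFT level.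

How long is the new bond at the saddle point? The optimised geometry has C7-N3 at 1.68 Å at the transition state. On this distance, the forecast of 1.85 Å for C7-N3 came out 0.17 Å too long.

And the carbon-carbon bond that breaks? The same geometry shows C5-C7 at 2.05 Å. The forecast of 2.10 Å for C5-C7 came out 0.05 Å too long, which counts as a hit.

The third changing bond of the ring is the amide bond, and the calculation finds C6-N3 at 1.58 Å. The bond orders set it beside the carbon-carbon bond: the bond order of C6-N3 at the transition state, 0.75, is larger than that of C5-C7, 0.43. The fourth side of the ring has a C5-C6 bond order of 1.21 at the transition state.

How far has each bond come? For the bonds at C7: C7-N3 has made 55% of its change in bond order, and C5-C7 has made 56% of its change in bond order. C5-C7 and C7-N3 are about equally far along at the transition state. For the amide bond, C6-N3 has made 38% of its change in bond order at the transition state. Over all of them, the three forming and breaking bonds have made 50% of their change in bond order on average. As to where the saddle point lies, the blind forecast that the transition state would be late does not hold: the saddle point is central.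

What are the energies? The two products stand at a reaction energy of 32.7 kcal/mol. For the way back the data set has a 45.9 kcal/mol reverse barrier above the separate products. In the forward direction the saddle point means a barrier above the reactant that comes to 78.6 kcal/mol. Here the blind forecast of 52.0 kcal/mol for the barrier came out 26.6 kcal/mol too low.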